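Student: Which bonds change in this step, and what does each molecule become: `CC[C@:5]1(CC#N)[CH2:8][C:7](=O)[O:9]1>>CC[C:5](CC#N)=[O:9].O=[C:7]=[CH2:8]`?

Tutor: Start with the groups on the left-hand molecule, `CC[C@:5]1(CC#N)[CH2:8][C:7](=O)[O:9]1`. C5 carries an ethyl group and a cyanomethyl group, whose methylene carbon stands between C5 and the cyano group. C8, bonded to C5, is a methylene carbon. C7, bonded to C8, carries a doubly bonded oxygen, and O9 links C7 to C5, which makes these four atoms a four-membered ring. C5 is drawn as a stereocentre.

The step drawn here, read from left to right, is a [2+2] cycloreversion of a beta-lactone to a ketene and a carbonyl compound.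

Two bonds break, C8-C5 and O9-C7, and both are bonds of the ring. The right-hand side holds two separate molecules. The first, `CC[C:5](=[O:9])CC#N`, is a ketone with C5 as its carbonyl carbon and O9 as its carbonyl oxygen, and C5-O9 is drawn there as a double bond. C5 is no stereocentre in this ketone. The second, `[CH2:8]=[C:7]=O`, is the ketene, in which C8 is the methylene end and C7 stands between C8 and its oxygen, with a double bond to each.

The comparison is of electronic energies in the gas phase; each reaction energy is taken between the separate, relaxed molecules of the two sides; one set of geometries, optimised at B3LYP-D3(BJ)/def2-SVP, serves both levels. For this step the calculation gives a reaction energy of 28.8 kcal/mol at B3LYP-D3(BJ)/def2-SVP and of 29.5 kcal/mol at ωB97M-V/def2-TZVP; the shift is +0.7 kcal/mol. For this class (167 counted steps), the median shift is +1.3 kcal/mol, with eight of ten between 0.0 kcal/mol and +1.8 kcal/mol; among those counted, this step lies inside that span. As to a further step of the class, add 1.3 kcal/mol to its reaction energy at B3LYP-D3(BJ)/def2-SVP to estimate the one at ωB97M-V/def2-TZVP, give or take 1.3 kcal/mol, that span's farthest reach from its median; it is the shift's spread that the margin measures: how near either level comes to the true value is another matter. For this step the rule yields 28.8 kcal/mol plus 1.3 kcal/mol, that is 30.1 kcal/mol; at ωB97M-V/def2-TZVP the calculation gives 29.5 kcal/mol; the difference, 0.6 kcal/mol, is inside the margin.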